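`COC(=O)[CH:7]=[N+:6]=[N-:1].C[N:8]=[CH2:9]`

Which atoms end up in a ring when this diazo compound meets this imine, and which bonds change on the way?

Look at the ring of atoms in which the bonds change: C7, N6, N1, N8 and C9, five atoms, labelled in the reaction as drawn, `COC(=O)[CH:7]=[N+:6]=[N-:1].C[N:8]=[CH2:9]>>COC(=O)[C@@H:7]1[N:6]=[N:1][N:8](C)[CH2:9]1`. As drawn, from left to right, this step is a 1,3-dipolar cycloaddition of a diazo compound to an imine.

Let us go through the left side slowly. The diazo compound is `COC(=O)[CH:7]=[N+:6]=[N-:1]`, a chain of three atoms in which C7 is double-bonded to N6 and N6 to N1, with a formal plus charge on N6 and a formal minus charge on N1. The methyl ester group sits on C7, which also bears one hydrogen. The second molecule, `[CH2:9]=[N:8]C`, is the imine, whose double bond joins the methylene end C9 to N8; a methyl group sits on N8. On the right side stands one molecule, `COC(=O)[C@H:7]1[CH2:9][N:8](C)[N:1]=[N:6]1`, a neutral five-membered ring. Two bonds are new there: C7-C9 forms between the carbon of the diazo chain and the methylene end, and N1-N8 forms between the terminal nitrogen of the chain and the imine nitrogen. No bond breaks outright. C7-N6 drops to a single bond, and C9-N8 drops to a single bond. The formal charges on N6 and N1 are gone in the drawn product. C7 is now a stereocentre, drawn with one configuration.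

In this class two molecules become one; a single level serves throughout, B3LYP-D3(BJ)/def2-SVP in the gas phase, for geometries and harmonic frequencies too; both reaction energies are differences between the separate, relaxed molecules of the two sides, product side less reactant side. This step's reaction energy is -23.2 kcal/mol in electronic energy and -18.3 kcal/mol with zero-point energy: a correction of +4.9 kcal/mol. Every vibration keeps some energy even at absolute zero, its zero-point energy; one molecule made from two has more vibrations than the two had together. Class aside, over 22,029 computed steps in which two molecules become one, none larger than 28 non-hydrogen atoms, the corrections have their median at +4.5 kcal/mol; +3.4 kcal/mol to +5.6 kcal/mol holds four in five; a step of an unknown class can go by this: add 4.5 kcal/mol to its electronic reaction energy, give or take 1.1 kcal/mol. That count is mostly of cycloadditions, though, and a whole class of any kind can lie outside its margin. In this one class 68 steps are counted: median correction +4.9 kcal/mol, four fifths of them between +4.3 kcal/mol and +5.5 kcal/mol; the step told here stands inside that range. On a further step of the class the estimate of the reaction energy with zero-point energy is its electronic reaction energy plus 4.9 kcal/mol, give or take 0.6 kcal/mol, that range's farthest reach from its median; the margins told here describe the correction's spread, not the reaction energy's accuracy. For this step the coarser estimate is -18.7 kcal/mol, the computed value -18.3 kcal/mol: 0.4 kcal/mol away, inside the coarser rule's margin of 1.1 kcal/mol. The class's rule on this step: -23.2 kcal/mol plus 4.9 kcal/mol gives -18.3 kcal/mol, which is the computed value to the tenth; on this step the class's rule is the closer of the two.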